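The bonds to make and break are read off the reaction `CCCCn1c(=O)c2c(ncn2[C@H]2O[C@H](OC(C)=O)[C@H:8]([O:9][C:1](C)=[O:2])[C@H:3]2O)n(CCCC)c1=O>>CCCCn1c(=O)c2c(ncn2[C@H]2O[C@H](OC(C)=O)[CH:8]=[C:3]2O)n(CCCC)c1=O.C[C:1](=[O:9])[OH:2]`: O2-H3 forms, while C8-O9 and C3-H3 break. The drawing shows a loss of acetic acid from an acetate.

The drawing places the acetate on C8 through O9, and the carbonyl oxygen of that acetate is O2. H3 sits on C3, the neighbouring carbon of the five-membered ring, and C3 also bears a hydroxyl group. The ring holds four carbons and one oxygen. The other ring neighbour of C8 carries a second acetate, and the ring carbon beyond C3 bears a nitrogen of the fused heterocycle. Neither of these two groups appears among the changing bonds. In the product, a double bond joins C8 and C3, and the hydroxyl group stays on C3. In the acetic acid, O9 is the carbonyl oxygen and O2 carries the former H3. So C8-C3 rises to a double bond, C1-O2 becomes a single bond and O9-C1 becomes double.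

How long are the three reacting bonds at the saddle point? The optimised reactant has C8-O9 at 1.43 Å at the path's reactant end, next to a C3-H3 distance of 1.09 Å at the path's reactant end. The transition state shows lengths of 1.30 Å for O2-H3 and 1.94 Å for C8-O9 and 1.32 Å for C3-H3. The acetic acid in the product has O2-H3 measuring 0.98 Å in the path's last minimum.

How far has each bond changed at the transition state? Here, GFN2-xTB provided the Wiberg bond orders. The calculation assigns a bond order of 0.37 for O2-H3 at the saddle point, a bond order of 0.38 for C8-O9 and a bond order of 0.44 for C3-H3. Within the acetate unit, the optimised structure has a bond order of 1.43 for C1-O2 and a bond order of 1.45 for O9-C1. The ring bond between the two carbons carries a bond order of 1.30 for C8-C3.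

How high is the barrier, and where does the step finish? For the energies, the zero is the minimum on the reactant side, in gas-phase free energy (low modes treated after Grimme, 298 K, 1 atm). The energies and coordinates were computed with a neural network potential, OrbMol v2. The potential was built to copy ωB97M-V in def2-TZVPD. A small network taught on like steps at the potential's target DFT level adjusted the electronic energies and left the geometries unchanged. This step has a 46.1 kcal/mol barrier. It closes with a -5.7 kcal/mol reaction energy between the minima at either end, where the products remain together as one complex. A single starting conformer lies behind the barrier. The thermal terms were taken from the potential without the correction.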